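How high is the barrier of the step `C[C:2](=O)[O:3]/[CH:4]=[CH:5]\[C:8](c1ncco1)=[O:7]>>C[C:2](=O)[O:7]/[C:8](c1ncco1)=[CH:5]\[CH:4]=[O:3]`, how long are the two partial bonds to C2 at the transition state, and where does that transition state stand between the two ends of the path?

The forecaster could see the structures, the bonds that change, the level and the medium; it could see no number of the calculation. The structures can be read as follows. In the reactant the acetyl group stands on O3, and O3 is joined to C4. C4 and C5 share a double bond, C5 is joined to C8, and C8 carries the oxazole ring and the ketone oxygen O7. In the product the acetyl group stands on O7. C2 keeps its methyl group and its own carbonyl oxygen on both sides, and the oxazole ring stays on C8. So O7-C2 forms and O3-C2 breaks in the same step. C8-C5 rises to a double bond and C5-C4 drops to a single bond. O7-C8 drops to a single bond and C4-O3 rises to a double bond, which leaves an aldehyde at C4.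

The step drawn here, read from left to right, is a 1,5-shift of an acyl group between the two oxygens of an enol ester of a 1,3-dicarbonyl compound.

The forecaster pictured a cyclic transition state with C2 partially bonded to both oxygens. It reasoned that the cis arrangement of the chain would preorganise the geometry and that no hydrogen would have to move. The forecaster thought that C2 would become briefly tetrahedral-like and lose some of its carbonyl conjugation. The forecaster argued that this loss and what it mistakenly called the desaturation of the enone, whose double bonds only shift, would set the barrier. The forecaster assumed that a ketone would be more stable than an aldehyde and that the product would lie above the reactant. From that it expected O3-C2 to be stretched a little further than O7-C2. Both partial bonds should lie at the distance of an acyl group shared between two oxygens. The forecaster concluded that the asymmetry would stay small and that the transition state would be central.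

The answer begins with the motion at the saddle point. The saddle point has a single imaginary frequency of 392i cm-1, and along the path the bonds change in one stage. Of the stretching of the two forming and breaking bonds in the imaginary mode, O7-C2 makes up 45%.

Next come the lengths of the two bonds to C2. The reactant has O3-C2 at 1.40 Å at the reactant end of the path, and the optimised saddle point has O3-C2 at 1.79 Å at the transition state. The forecast of 1.98 Å for O3-C2 came out 0.19 Å too long. On the other oxygen, the product has O7-C2 at 1.39 Å at the product end of the path, and the saddle point has O7-C2 at 1.77 Å at the transition state. The forecast of 1.92 Å for O7-C2 came out 0.15 Å too long, which counts as a hit.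

Where do the charges stand? By bond order is meant the Wiberg bond order in the IAO basis, by charge the IAO charge, at B3LYP-D3(BJ)/def2-SVP. The acetyl carbon C2 has a charge of 0.54 e on C2 at the reactant end of the path, and the computed saddle point has a charge of 0.55 e on C2 at the transition state. O3 comes with a charge of -0.32 e on O3 at the reactant end of the path and then a charge of -0.38 e on O3 at the transition state. O7 comes with a charge of -0.42 e on O7 at the reactant end of the path and then a charge of -0.39 e on O7 at the transition state.

How far has the exchange come at the transition state? C2 is held there by O7-C2 with a bond order of 0.44 and O3-C2 with a bond order of 0.43. The chain between the two oxygens has C8-C5 with a bond order of 1.33 and C4-O3 with a bond order of 1.45. Its remaining two bonds stand with O7-C8 with a bond order of 1.39 and C5-C4 with a bond order of 1.38. In terms of progress, O7-C2 has made 46% of its change in bond order, and O3-C2 has made 55% of its change in bond order. On average the two forming and breaking bonds stand at 50% of their change in bond order. The blind forecast that the transition state would be central holds: the saddle point is central.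

That leaves the energies. The level is ωB97M-V/def2-TZVP//B3LYP-D3(BJ)/def2-SVP in the gas phase, the energies are given in free energy (harmonic, 1 M) and a barrier is counted from the reactant at its lowest located minimum, unless something else is named. Between the two ends of the path, the calculation places a reaction energy of 2.0 kcal/mol at ωB97M-V/def2-TZVP//B3LYP-D3(BJ)/def2-SVP in the gas phase, in free energy (harmonic, 1 M), between the reactant and the product, each at its lowest located minimum. For the climb to the saddle point, one set of structures, the saddle point and the minima on both sides as optimised at B3LYP-D3(BJ)/def2-SVP, gives a barrier in free energy (harmonic, 1 M) above the reactant at its lowest located minimum in the gas phase of 16.2 kcal/mol at B3LYP-D3(BJ)/def2-SVP, 18.1 kcal/mol at B3LYP/6-31G(d), 17.7 kcal/mol at PBE0-D3(BJ)/def2-TZVP, 20.7 kcal/mol at ωB97X-D/def2-TZVP and 19.4 kcal/mol at ωB97M-V/def2-TZVP. The blind forecast of 29.0 kcal/mol for the barrier in free energy (harmonic, 1 M) above the reactant at its lowest located minimum at ωB97M-V/def2-TZVP//B3LYP-D3(BJ)/def2-SVP in the gas phase came out 9.6 kcal/mol too high.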